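Question: what happens to the bonds of the step `CCC[C@@H:4]1[CH2:1][O:8][C:7]1=O>>CCC[CH:4]=[C:7]=O.[CH2:1]=[O:8]`, and what barrier does it carry? The step drawn here, read from left to right, is a [2+2] cycloreversion of a beta-lactone to a ketene and a carbonyl compound. The bonds C4-C1 and O8-C7 break. C4-C7 rises to a double bond, and C1-O8 rises to a double bond. The reactant is a four-membered ring of C1, C4, C7 and O8, with an ester link between O8 and C7. C7 is the carbonyl carbon and carries an unlabelled oxygen outside the ring. C4 is a stereocentre with one hydrogen and a propyl chain, and C1 is a methylene group. One product is a ketene, in which C7 is doubly bonded to C4 and to the carbonyl oxygen, and C4 bears the propyl chain and one hydrogen. The other product is formaldehyde, made of C1 with its two hydrogens and O8. As its zero a barrier has the reactant at its lowest located minimum; all barriers rest on electronic energies from B3LYP-D3(BJ)/def2-SVP; a solvent model enters by single points alone, on the geometries optimised in the gas phase. For this step a barrier of 58.1 kcal/mol in a conductor-like polarizable continuum model of acetonitrile stands beside one of 58.5 kcal/mol in the SMD (solvation model based on density) continuum model of acetonitrile: the change of model shifts the barrier by +0.4 kcal/mol. Looking at all 167 counted steps of this class, the median shift of the barrier is +0.5 kcal/mol; eight of ten lie between +0.3 kcal/mol and +0.8 kcal/mol; this step belongs to those counted and lies within that span. When a further step of the class is taken up, to get the barrier in the SMD model of acetonitrile, add 0.5 kcal/mol to the one in the conductor-like model of acetonitrile; the margin that goes with the estimate is 0.3 kcal/mol, the farthest that the span runs from its median; the margin tells how well the one model's barrier can stand in for the other's, nothing on either model's accuracy; the margin of this class is larger than half of its median shift (0.3 kcal/mol against 0.5 kcal/mol): in eight of ten counted steps the barrier shifts the same way, by +0.3 kcal/mol at one end and +0.8 kcal/mol at the other. Carried out on this step, the rule gives 58.1 kcal/mol plus 0.5 kcal/mol, that is 58.6 kcal/mol; the calculation in the SMD model of acetonitrile gives 58.5 kcal/mol; the gap, 0.1 kcal/mol, lies inside the margin; the barrier in the conductor-like model of acetonitrile, left as it is, lies 0.4 kcal/mol from the value computed in the SMD model of acetonitrile.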